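`[Cl:3][C:9][Cl:1].CC[C:6]#[C:2]C(F)(F)F`

Look at what stays the same in both reactions. One partner is `[Cl:3][C:9][Cl:1]`, a carbon C9 carrying two chlorines, and it is the very same molecule each time. The other partner always has a triple bond between C6 and C2, and C2 always bears a trifluoromethyl group. Here is the ethyl member as drawn: `[Cl:3][C:9][Cl:1].CC[C:6]#[C:2]C(F)(F)F>>CC[C:6]1=[C:2](C(F)(F)F)[C:9]1([Cl:3])[Cl:1]`. And here is the 3-fluorophenyl member: `[Cl:3][C:9][Cl:1].Fc1cccc([C:6]#[C:2]C(F)(F)F)c1>>Fc1cccc([C:6]2=[C:2](C(F)(F)F)[C:9]2([Cl:3])[Cl:1])c1`.

What must happen in each? C9-C6 and C9-C2 form, in the same step. The drawn product holds a three-membered ring.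

Now, what differs? One group, the one on C6: an ethyl group in `CC[C:6]#[C:2]C(F)(F)F`, a 3-fluorophenyl group in `Fc1cccc([C:6]#[C:2]C(F)(F)F)c1`. Notice where it sits. It stands directly on a reacting atom. C6 is one end of the new bond C9-C6. That leaves you with some open questions. What does this swap do to the barrier? What does it do at the transition state? And where does each step end?

Take the barrier. You need a convention for that: unless something else is named, an energy here is an electronic energy at ωB97M-V/def2-TZVP on geometries from B3LYP-D3(BJ)/def2-SVP in the gas phase and a barrier is counted from the complex of the two partners. For the pair at hand, the calculation arrives at a barrier of 8.3 kcal/mol in electronic energy above the complex of the two partners at ωB97M-V/def2-TZVP//B3LYP-D3(BJ)/def2-SVP in the gas phase for the ethyl member. Next to it stands a barrier of 9.3 kcal/mol in electronic energy above the complex of the two partners at ωB97M-V/def2-TZVP//B3LYP-D3(BJ)/def2-SVP in the gas phase for the 3-fluorophenyl member. Set side by side, the barrier in electronic energy above the complex of the two partners at ωB97M-V/def2-TZVP//B3LYP-D3(BJ)/def2-SVP in the gas phase of the 3-fluorophenyl member lies 1.1 kcal/mol above that of the ethyl member.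

Now go to the transition states, and keep one more convention in mind: the bond orders are of Wiberg's kind, in the IAO basis and the charges are IAO charges, at B3LYP-D3(BJ)/def2-SVP. Where on the path do they lie? In the calculation, the transition state is early in both members. Then ask about the bonds, beginning at the changed atom with C9-C6 and moving on to C9-C2. How far have they come, what charges sit on C9, C6 and C2, and how evenly do the bonds change? Here, the two members are about the same in the mean share of their change in bond order that the two forming bonds have made, the charge on C9, the charge on C6, the charge on C2 and the synchronicity, all at the transition state.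

And where does each step end? Computed for the two products, the reaction energy in electronic energy between the minima at the two ends of the path at ωB97M-V/def2-TZVP//B3LYP-D3(BJ)/def2-SVP in the gas phase for the 3-fluorophenyl member, -64.7 kcal/mol, is lower than that for the ethyl member, -63.0 kcal/mol.

How far does the effect hang on the method? Here you have a barrier of 4.3 kcal/mol in electronic energy above the complex of the two partners at B3LYP-D3(BJ)/def2-SVP in the gas phase for the ethyl member, and beside it a barrier of 5.7 kcal/mol in electronic energy above the complex of the two partners at B3LYP-D3(BJ)/def2-SVP in the gas phase for the 3-fluorophenyl member.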